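In `N[C:9](=O)[N@H+:6](O)[O-:2]>>N[C:9](=O)[O:2][NH:6]O`, C9-O2 forms and N6-C9 breaks. What changes in this step is this: a carbon-oxygen bond forms and a carbon-nitrogen bond breaks; the class of this step holds steps that start from one molecule, taken from a public data set and computed anew, that share one pattern of such changes with it. For the class it counts which bonds change and which of them share an atom, nothing else in the molecule; no member has more than 10 non-hydrogen atoms.

Reactant and product are isomers with six non-hydrogen atoms each. The reactant is one molecule that carries two formal charges on neighbouring atoms. C9 is a carbonyl carbon: it bears an amino group and a doubly bonded oxygen, and its remaining bond runs to N6. N6 is a nitrogen with a formal positive charge, and it is drawn as a stereocentre; besides C9 it bears a hydrogen, a hydroxyl group and O2. O2 is bonded to N6 alone and carries the formal negative charge. C9 and O2 are both neighbours of N6, and the new bond joins these two neighbours. At the saddle point the reacting atoms C9, N6 and O2 form a ring of three atoms. The product is an open chain with no formal charges: O2 now bridges C9 and N6, and N6, a neutral nitrogen, bears O2, a hydrogen and the hydroxyl group.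

One level throughout, B3LYP-D3(BJ)/def2-SVP, gas phase, geometries and harmonic frequencies included; in this class one molecule passes through the saddle point; each barrier is taken from the minimum at the reactant end of the path. No vibration is ever at rest; what all of them keep at absolute zero is the zero-point energy, and its change enters the barrier. -0.4 kcal/mol: that is the correction of this step, whose barrier is 23.5 kcal/mol in electronic energy and 23.1 kcal/mol with zero-point energy. The class is counted over 137 steps: their median correction is -2.1 kcal/mol, and four in five of them fall between -2.7 kcal/mol and -0.9 kcal/mol; the step told here lies over that range. With only the electronic barrier of a further step in hand: take off 2.1 kcal/mol, keep 1.2 kcal/mol as margin; at least four of five counted steps lay inside. Here: 21.4 kcal/mol with the median correction, 23.1 kcal/mol by the calculation: 1.7 kcal/mol apart, outside the margin.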